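Notes on one step, for later: `[Cl:9][c:3]1cc(n(-c2ccc(cc2)-n2ncc(C(OCC)=O)c2C(F)(F)F)cc1)=O.c1cc[c:2]([O-:6])cc1>>O(CC)C(=O)c1c(C(F)(F)F)n(-c2ccc(-n3cc[c:3](cc3=O)[O:6][c:2]3ccccc3)cc2)nc1.[Cl-:9]`. On seeing these structures, the forecaster thought that charge arriving at C3 could flow through the neighbouring ring carbon onto the carbonyl oxygen.

As drawn, the step is an attack of an anionic nucleophile at a halogen-bearing aromatic carbon.

As drawn, C3 belongs to the six-membered ring that holds the ring nitrogen and the carbonyl group, and it bears Cl9. O6 carries the negative charge and is bonded to C2 of the phenoxide. C3-O6 forms and C3-Cl9 breaks. The ring nitrogen also bears a benzene ring, and that ring bears a pyrazole with an ester group and a trifluoromethyl group.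

The forecaster reasoned that this aryl group would add some further stabilisation through the field effect. The forecaster argued that the ring would be only moderately activated, with no nitro-like acceptor and a ring nitrogen donating into it. The forecaster expected C3-O6 to be formed but stretched at the saddle point. It reasoned that the ring would take up the charge first and that chloride would leave afterwards. C3-Cl9 should be only partly stretched at the transition state for that reason.

Phenoxide should be a delocalized, rather soft and weak nucleophile. The forecaster argued that the two partners would be bound to each other by electrostatic attraction, and that this gain would give the barrier no help. Breaking the partial conjugation of the ring should cost energy as well. The forecaster judged the barrier from these costs.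

Now the calculation.

Energies and structures were computed with a neural network potential named OrbMol v2.

The zero is the partners' complex, with gas-phase electronic energy.

How do the two sides compare? The step comes with a reaction energy of -28.0 kcal/mol between the two end minima, where the products remain together as one complex. And the climb to the saddle point? It comes out as a barrier of 10.0 kcal/mol. The blind guess of 15.0 kcal/mol for the barrier came out 5.0 kcal/mol too high. One arrangement and conformer of the partners was followed, and a lower one is not ruled out.

GFN2-xTB provided both the charges and the Wiberg bond orders. Next come C3-O6 with a bond order of 0.51 in the transition structure, C3-Cl9 with a bond order of 0.90 and C2-O6 with a bond order of 1.17.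

Now the new bond C3-O6. The product has C3-O6 at 1.37 Å at the product end of the path, and the saddle point has C3-O6 at 1.77 Å at the transition state. The guess of 1.90 Å for C3-O6 ended up 0.13 Å too long.

Then the bond to chlorine. The reactant shows C3-Cl9 of length 1.73 Å at the reactant end, and the saddle point shows a C3-Cl9 separation of 1.79 Å in the transition structure. The forecast of 1.95 Å for C3-Cl9 was 0.16 Å too long. The potential was built to copy ωB97M-V/def2-TZVPD. To agree with DFT on steps of this kind, the energy of the saddle point was lowered by three tenths of a kcal/mol.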